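In `CO[c:1]1[cH:8][cH:9][cH:3]o1` a methoxy group stands on C1, next to the ring oxygen, while C3, on the far side of that oxygen, carries a hydrogen. In `C/[N:7]=[CH:2]/C1OCCO1` N7 bears a methyl group and C2 bears a five-membered cyclic acetal. The reaction as drawn is `CO[c:1]1o[cH:3][cH:9][cH:8]1.C/[N:7]=[CH:2]/C1OCCO1>>CO[C@@:1]12O[C@@H:3]([CH:9]=[CH:8]1)[N:7](C)[C@H:2]2C1OCCO1`. The step drawn here, read from left to right, is a hetero-Diels-Alder reaction of a diene with a heterodienophile. Two bonds form, C1-C2 and C3-N7. C2-N7 drops to a single bond and C8-C9 rises to a double bond. At the transition state the reacting atoms form a ring of six atoms, and the path is endo.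

From these structures alone, what should such a step cost? The forecaster judged the imine a poor partner because a methyl group on nitrogen would give no electron-withdrawing activation. The forecaster reasoned that the furan should pay heavily for losing its aromatic character on the way to the transition state. An electron-rich furan meeting an essentially neutral imine would lack the donor-acceptor pairing that might lower that cost. For the overall change, two new sigma bonds in place of two pi bonds should be favourable. The forecaster reasoned that the lost aromatic character and the bridged bicycle would eat into that gain. Two oxygens on bridgehead C1 should stabilise the adduct somewhat. The forecaster concluded that the adduct would lie below the separated molecules.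

The setting, unless another is named: electronic energy, ωB97M-V/def2-TZVP//B3LYP-D3(BJ)/def2-SVP, the gas phase, with a barrier measured from the separated molecules. The climb to the saddle point comes out as a 27.3 kcal/mol barrier above the separated molecules, in electronic energy at ωB97M-V/def2-TZVP//B3LYP-D3(BJ)/def2-SVP in the gas phase. The blind forecast of 29.0 kcal/mol for the barrier in electronic energy above the separated molecules at ωB97M-V/def2-TZVP//B3LYP-D3(BJ)/def2-SVP in the gas phase lies 1.7 kcal/mol over the calculated value and counts as a hit.

The separated molecules are one starting point of the count, and the complex that the two molecules form is another. From that complex the calculation arrives at a 29.2 kcal/mol barrier above the complex of the two partners, in electronic energy at ωB97M-V/def2-TZVP//B3LYP-D3(BJ)/def2-SVP in the gas phase. Counted from the complex of the two partners the barrier in electronic energy at B3LYP-D3(BJ)/def2-SVP in the gas phase is 5.0 kcal/mol higher than counted from the separated molecules. One caution: in a basis of this size each partner borrows the other's basis functions once the two are close, which lowers the complex and the transition state by a few kcal/mol against the separated molecules (basis-set superposition).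

The same structures can also be carried to other levels of theory. One set of structures, the saddle point and the minima on both sides as optimised at B3LYP-D3(BJ)/def2-SVP, gives a barrier in electronic energy above the separated molecules in the gas phase of 22.5 kcal/mol at B3LYP-D3(BJ)/def2-SVP, 25.1 kcal/mol at M06-2X/6-311+G(d,p), 22.2 kcal/mol at M06-2X/6-31G(d), 25.1 kcal/mol at PBE0-D3(BJ)/def2-TZVP and 27.3 kcal/mol at ωB97M-V/def2-TZVP. Each of these values can then be set against the value at the level of the geometries. Going from B3LYP-D3(BJ)/def2-SVP to M06-2X/6-311+G(d,p)//B3LYP-D3(BJ)/def2-SVP, in electronic energy in the gas phase, raises the barrier, counted from the separated molecules, by 2.6 kcal/mol, and going from B3LYP-D3(BJ)/def2-SVP to PBE0-D3(BJ)/def2-TZVP//B3LYP-D3(BJ)/def2-SVP, in electronic energy in the gas phase, raises the barrier, counted from the separated molecules, by 2.6 kcal/mol. In the remaining comparison, going from B3LYP-D3(BJ)/def2-SVP to M06-2X/6-31G(d)//B3LYP-D3(BJ)/def2-SVP, in electronic energy in the gas phase, moves the barrier, counted from the separated molecules, by 0.3 kcal/mol: the two values count as about the same.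

The step ends in the bridged adduct `CO[C@]12C=C[C@H](O1)N(C)[C@H]2C1OCCO1`. The path closes with a reaction energy that comes to -5.6 kcal/mol between the minima at the two ends of the path, in electronic energy at ωB97M-V/def2-TZVP//B3LYP-D3(BJ)/def2-SVP in the gas phase. The calculation also has a reaction energy that comes to -0.3 kcal/mol between the minima at the two ends of the path, in electronic energy at B3LYP-D3(BJ)/def2-SVP in the gas phase. The two sides show a reaction energy that comes to -7.5 kcal/mol between the separate, relaxed molecules of the two sides, in electronic energy at ωB97M-V/def2-TZVP//B3LYP-D3(BJ)/def2-SVP in the gas phase. The blind forecast of -8.0 kcal/mol for the reaction energy in electronic energy between the separate, relaxed molecules of the two sides at ωB97M-V/def2-TZVP//B3LYP-D3(BJ)/def2-SVP in the gas phase lies 0.5 kcal/mol under the calculated value and counts as a hit.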